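Groups around the reacting atoms come first, read off this drawing: `c1(c(F)ccc([c:4]1)N(C(=O)c1ccc(Cl)cn1)C[CH:8]=[CH2:9])[C@]1(C)CS(=O)(=O)C2(CN(C)C2)/C(N1)=N\[H]>>c12ccc(F)c([C@]3(C)CS(=O)(C4(CN(C)C4)/C(N3)=N\[H])=O)[c:4]2[C@@H:8]([CH2:9])CN1C(c1ccc(Cl)cn1)=O`. C4 is the open carbon of the benzene ring. One neighbour of C4 carries the amide nitrogen. The other neighbour carries the quaternary ring carbon with its methyl group, and fluorine sits on the next ring carbon beyond that. The amide nitrogen also bears the carbonyl group of the chloropyridine and the allyl group. In that allyl group, C8 is the inner alkene carbon, joined through a methylene to nitrogen, and C9 is the terminal one.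

Comparing the two sides of the drawing: C8-C4 forms, and C9-C8 becomes single. In the product, C9 is a methylene end with the unpaired electron. Read left to right, the step is a five-membered ring closure by an aryl radical onto an allyl group.

Open questions for later me: how close are C8 and C4 in the transition state? How far has C9-C8 stretched there? How large is the barrier, and how much energy does the step release?

The calculation gives C8-C4 measuring 2.35 Å in the transition structure, beside a C9-C8 length of 1.34 Å in the transition structure. Next to that stand C9-C8 at 1.32 Å at the reactant end and C9-C8 at 1.49 Å in the path's last minimum. For the ring bond, the same structure has a C8-C4 length of 1.53 Å in the path's last minimum.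

Now for the energies: the zero is the reactant-side minimum, with gas-phase electronic energy. Behind both energies and geometries stands a neural network potential, OrbMol v2. Closing the ring comes with a barrier of 3.1 kcal/mol. For the step as a whole, the calculation finds a reaction energy of -33.7 kcal/mol, from one end of the path to the other. One initial conformer underlies the barrier. The potential stands in for ωB97M-V in def2-TZVPD.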